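`C[C:1]([CH3:6])=[C:4](C)[N-:3][N+:5]#[C:7]c1ccoc1`

The bonds to be made and broken, H6-C7 and H6-C6, stand in the reaction as drawn: `C[C:1]([CH3:6])=[C:4](C)[N-:3][N+:5]#[C:7]c1ccoc1>>C[C:1](=[CH2:6])/[C:4](C)=[N:3]\[N:5]=[CH:7]\c1ccoc1`. The step drawn here, read from left to right, is a [1,6] shift of hydrogen from a methyl group, cis to the dipole on the far carbon of the vinyl group, to the nitrile carbon of an N-vinyl nitrile imine, giving an azine. This shift is one of two rival steps of this nitrile imine, and this calculation does not show it to beat the other, ring closure to a 4H-pyrazole. The reactant is a nitrile imine with a chain of C4, N3, N5 and C7, in which N3 bears a formal negative charge and N5 a formal positive charge. C4 carries a methyl group and is doubly bonded to C1, which carries two methyl groups; the carbon of one of them is C6, and H6 is one of its three hydrogens. C7 is triply bonded to N5 and carries a furan ring, attached through a ring carbon one atom removed from the carbon next to the ring oxygen. The product is an azine with no formal charges. H6 passes from C6 to C7: H6-C6 breaks and H6-C7 forms. C7 then bears the former H6, the furan ring and N5. N5-C7 is a triple bond in the reactant and a double bond in the product. C4-N3 rises to a double bond. C1-C4 drops to a single bond. C6-C1 rises to a double bond, and C6 becomes a methylene end on C1. By reaction energy is meant the difference between the reactant and the product, each at its lowest located minimum; the comparison is of electronic energies in the gas phase; one set of geometries, optimised at B3LYP-D3(BJ)/def2-SVP, serves both levels. This step's reaction energy reads -24.3 kcal/mol at M06-2X/def2-TZVP and -27.5 kcal/mol at ωB97M-V/def2-TZVP; that is a shift of -3.2 kcal/mol. Among the 99 steps counted for this class, the shift has a median of -3.7 kcal/mol, eight of ten from -5.1 kcal/mol to -2.9 kcal/mol; among those counted, this step lies inside that span. For a further step of this class, its reaction energy at M06-2X/def2-TZVP less 3.7 kcal/mol stands for the one at ωB97M-V/def2-TZVP, usually to within 1.4 kcal/mol (how far that span reaches from its median); the margin tells how well the one level can stand in for the other in this class, not how accurate either is. For this step the rule yields -24.3 kcal/mol less 3.7 kcal/mol, that is -28.0 kcal/mol; the calculation at ωB97M-V/def2-TZVP has -27.5 kcal/mol; the difference, 0.5 kcal/mol, is inside the margin; without the median shift the two values lie 3.2 kcal/mol apart.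

How often such an estimate holds was counted on some computed cases of the class; for further cases it may hold less often.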